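Let us start from what is drawn on the board. The first member is `[CH3:1][NH:2][CH2:8][C:4](N)=O`, the second `C[N:2]([CH3:1])[CH2:8][C:4](N)=O`. In both, N2 sits between two carbons, the methyl carbon C1 and the methylene carbon C8, and C8 is joined to the amide carbon C4. With labels, the step for the hydrogen member is `N[C:4](=O)[CH2:8][NH:2][CH3:1]>>[NH+:2](=[CH2:1])[CH2-:8].N[CH:4]=O`. H1 leaves C1 and goes to C4: C1-H1 breaks, C4-H1 forms, C8-C4 breaks. What comes off is `N[CH:4]=O`, and what stays is the ylide `[CH2:1]=[NH+:2][CH2-:8]` or `[CH2:1]=[N+:2]([CH2-:8])C`. The reacting atoms C1, N2, C8, C4 and H1 form a ring of five atoms at the transition state.

The one change is the group on N2, hydrogen or methyl. N2 itself gains and loses no σ bond as drawn, but it stands next to C1 and next to C8, and it carries the formal positive charge in the product.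

What would one say from the structures alone? The forecaster reasoned that positive charge would build on N2 while H1 is pushed off as a hydride. It reasoned that a methyl group should support such a charge where a hydrogen would not, and that it should make the amine a stronger hydride donor. The forecaster thought that the methyl group would lie outside the ring and should disturb nothing there. It expected the methyl member to have the lower barrier, by a clear margin.

A word on our energies: unless something else is named, an energy here is an electronic energy at ωB97M-V/def2-TZVP on geometries from B3LYP-D3(BJ)/def2-SVP in the gas phase, and a barrier is counted from the minimum at the reactant end of the path. On which member: the blind forecast that the methyl member would have the lower barrier holds: the barrier in electronic energy above the minimum at the reactant end of the path at ωB97M-V/def2-TZVP//B3LYP-D3(BJ)/def2-SVP in the gas phase for the hydrogen member, 73.8 kcal/mol, is higher than that for the methyl member, 71.4 kcal/mol. Taken from one member to the other, the barrier in electronic energy above the minimum at the reactant end of the path at ωB97M-V/def2-TZVP//B3LYP-D3(BJ)/def2-SVP in the gas phase of the methyl member lies 2.4 kcal/mol below that of the hydrogen member. As for the size of that gap, the blind forecast of 3.0 kcal/mol for the gap by which the methyl member would lie below the other, both barriers taken in electronic energy above the minimum at the reactant end of the path at ωB97M-V/def2-TZVP//B3LYP-D3(BJ)/def2-SVP in the gas phase, came out 0.6 kcal/mol too large, which counts as a hit.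

Now we go through the transition states bond by bond, and for that we need a convention: by bond order is meant the Wiberg bond order in the IAO basis, at B3LYP-D3(BJ)/def2-SVP. In the calculation the transition state is late in both members. We begin with a note for the corner of the board: the two members are about the same in the C4-H1 distance, the share of its change in bond order that C4-H1 has made and the share of its change in bond order that C1-H1 has made, all at the transition state.

C8 is attached to N2. We ask about C8-C4: C8-C4 at the transition state of the hydrogen member, 2.16 Å, is longer than that bond at the transition state of the methyl member, 2.03 Å, and the share of its change in bond order that C8-C4 has made at the transition state of the methyl member, 53%, is smaller than that at the transition state of the hydrogen member, 62%. Within each member we find that at the transition state of the hydrogen member, C1-H1 and C8-C4 are about equally far along, while C4-H1 is further along than C8-C4 at the transition state of the methyl member.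

Where does the step end? For the products, the reaction energy in electronic energy between the minima at the two ends of the path at ωB97M-V/def2-TZVP//B3LYP-D3(BJ)/def2-SVP in the gas phase for the methyl member, 49.3 kcal/mol, is lower than that for the hydrogen member, 52.7 kcal/mol.

C1 is the other neighbour of N2. For the bond that gives up H1 the optimised structures say that C1-H1 at the transition state of the hydrogen member, 1.55 Å, is shorter than that bond at the transition state of the methyl member, 1.63 Å.

Which C1-H1 distance goes with which barrier?

In this pair the lower barrier in electronic energy above the minimum at the reactant end of the path at ωB97M-V/def2-TZVP//B3LYP-D3(BJ)/def2-SVP in the gas phase goes with the longer C1-H1 distance at the transition state.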